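`C1CCC(C[C@:4]2([Cl:7])[N:8]=[N:9]2)C1`

The question is where the transition state of the step below lies on its path, and how high the barrier is. Two bonds have to break, C4-N8 and C4-N9, and no bond is drawn as forming. The reaction as drawn is `C1CCC(C[C@:4]2([Cl:7])[N:8]=[N:9]2)C1>>C1CCC(C[C:4][Cl:7])C1.[N:8]#[N:9]`. The step drawn here, read from left to right, is a loss of dinitrogen from a diazirine to a carbene.

On the left, C4, N8 and N9 make up a three-membered ring, with a double bond between N8 and N9. Each of N8 and N9 is bonded to C4 and to the other nitrogen, and to nothing else. C4 is the atom that the two breaking bonds share, and N8 and N9 stand at their other ends. Outside the ring, C4 carries Cl7 and a methylene group, and that methylene group joins a cyclopentane ring of five carbons. The methylene group and the cyclopentane ring stand apart from the bonds drawn as breaking. On the right, N8 and N9 form dinitrogen, joined by a triple bond, and C4 is left with two bonds, one to Cl7 and one to the methylene carbon. With C4-N8 and C4-N9 gone, the three-membered ring is gone too, so the right side of the drawing holds two separate species.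

For the numbers along the path, energies are given in electronic energy at B3LYP-D3(BJ)/def2-SVP in the gas phase, unless something else is named, and a barrier is counted from the minimum at the reactant end of the path. Throughout, bond orders are Wiberg bond orders in the IAO basis. The path has a single stage.

Which lengths and bond orders do C4-N8 and C4-N9 show on the climb? At 4% of the stretch of the path in which the bonds change the electronic energy at B3LYP-D3(BJ)/def2-SVP in the gas phase is 16.2 kcal/mol above the minimum at the reactant end of the path, with C4-N8 at 1.51 Å (bond order 0.94), C4-N9 at 1.66 Å (0.86).

Where does the transition state lie? The transition state lies at 37% of the stretch of the path in which the bonds change.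

How high is the barrier? The calculation finds a barrier in electronic energy above the minimum at the reactant end of the path at B3LYP-D3(BJ)/def2-SVP in the gas phase that comes to 34.7 kcal/mol, and next comes a barrier in electronic energy above the minimum at the reactant end of the path at ωB97M-V/def2-TZVP//B3LYP-D3(BJ)/def2-SVP in the gas phase that comes to 34.7 kcal/mol.

How far have the bond changes come at this saddle point? Judged by how far the bond changes have come at the transition state, 41% on average (under 40% early, over 60% late), the transition state is central; the per cent of the stretch says where it lies on the way, which is another measure.

What do C4-N8 and C4-N9 show once the transition state is passed? At 50% of the stretch of the path in which the bonds change the electronic energy at B3LYP-D3(BJ)/def2-SVP in the gas phase is 32.5 kcal/mol above the minimum at the reactant end of the path, with C4-N8 at 1.90 Å (bond order 0.45), C4-N9 at 2.21 Å (0.35).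

The point at 50% of that stretch is not the path's end: its energy stands 20.4 kcal/mol above the minimum at the product end of the path. The step as a whole comes out with a reaction energy of 12.1 kcal/mol in electronic energy between the minima at the two ends of the path at B3LYP-D3(BJ)/def2-SVP in the gas phase.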